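A: Begin with what flanks each moving bond. Here is `O=C(O)COc1c(Cl)c([Cl:3])[c:6]2c(o[n:4][c:2]2-[c:7]2[c:1](F)ccc[cH:5]2)c1Cl`, case A: the bond C2-C7 joins a fluorophenyl ring to the isoxazole part of a benzisoxazole, whose benzene part carries chlorines and an oxyacetic acid arm. Of the four atoms beside the axis of case A, N4 is bare, C6 belongs to a fused ring, C5 bears a hydrogen and C1 bears a fluorine.

B: The step, each time, is a rotation about the bond linking two aromatic rings, through the flat form. Pair the edges of the rings in that drawing as the turn brings them together. At the saddle point C6 of case A faces C5 and N4 faces C1.

A: The source of the geometries and energies is OrbMol v2, a neural network potential. The second drawing is `CC(=O)NC[C@H]1CN(c2ccc(-c3c[c:11](F)[c:10](-[c:13]4[n:12]nc5ncc[cH:9][n:16]54)[cH:14]c3)c(F)c2)C(=O)O1`, case B, where the bond C13-C10 joins a fluorophenyl ring to the triazole part of a fused triazolopyrimidine. Next to the axis of case B, N16 belongs to a fused ring, N12 is bare, C11 bears a fluorine and C14 bears a hydrogen.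

B: Further out, that fluorophenyl ring carries a second fluorophenyl ring, which ends in an oxazolidinone with an acetamidomethyl arm. Going through the plane brings N16 of case B past C14 and N12 past C11.

A: Last comes `CO[C@](c1ccc(Cl)cc1)(c1ccc2n(C)c(=O)[cH:22][c:17](-[c:18]3[c:20](F)ccc[cH:23]3)[c:21]2[cH:24]1)c1cncn1C`, case C, a methylated quinolinone whose carbon C17 holds a fluorophenyl ring through the bond C17-C18. Its benzene part carries a methoxy carbon, which also bears a chlorophenyl ring and a methylimidazole. Next to the axis of case C, C21 belongs to a fused ring, C22 bears a hydrogen, C20 bears a fluorine and C23 bears a hydrogen.

B: Going through the plane brings C21 of case C past C23 and C22 past C20. Each drawing, then, puts a fluorophenyl ring on a fused ring system. How do the barriers rank?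

A: Gas-phase electronic energy is meant, measured from the starting minimum. The turn of the triazolopyrimidine passes through a saddle point 5.8 kcal/mol above the start for case B. One starting conformer of each molecule was followed.

B: At the transition state the twist about C13-C10 of case B comes to 0°; it is about 55° before the turn and about 55° after the turn. In this drawing H9 sits on the carbon bonded to N16, and H14 sits on C14. On the edge where N16 of case B faces C14, the closest contact at the saddle point is H9···H14 at 1.75 Å. End minus start of case B is 0.1 kcal/mol, too little to call one the lower.

A: The benzisoxazole path crosses a saddle point 11.4 kcal/mol above the start for case A. The twist of one ring against the other of case A reads 2° at the saddle point, against about 60° before the turn and about 60° after the turn. Here Cl3 sits on the carbon bonded to C6, and H5 sits on C5. On the edge where C6 of case A faces C5, the closest contact at the saddle point is Cl3···H5 at 2.25 Å. End minus start of case A is 0.2 kcal/mol, too little to call one the lower.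

B: The quinolinone path has to cross a 16.8 kcal/mol barrier for case C. The twist about C17-C18 of case C is about 65° before the turn, 14° at the saddle point and about 65° after the turn. Its H24 sits on the carbon bonded to C21, and H23 sits on C23. Where C21 of case C passes C23, H24···H23 closes to 1.62 Å at the saddle. The end of case C lies 2.1 kcal/mol above the start.

A: That completes the walk through the drawings. Each molecule has a single computed saddle point here, and more may exist.

B: Every energy here comes from that same calculation. The potential approximates ωB97M-V/def2-TZVPD.

A: Now put the barriers in a line. From the lowest barrier to the highest the order is case B, case A, case C.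

B: Keep the outer groups in view as well, from the chlorines and the acid arm to the oxazolidinone and the methylimidazole. These are different molecules, so a gap in barrier need not come from the axis alone.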